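What could the forecaster see? The structures, the bonds that change, the level and the medium. What could it not see? Any number of the calculation.

I put the step down first: `CC(C)/[CH:4]=[S+:8]/[O-:5].C/[CH:1]=[CH:7]/C=O>>CC(C)[C@@H:4]1[S:8][O:5][C@H:1](C)[C@H:7]1C=O`. The step drawn here, read from left to right, is a 1,3-dipolar cycloaddition of a sulfine (a thiocarbonyl oxide) to an alkene. Partner A is `CC(C)/[CH:4]=[S+:8]/[O-:5]`, which bears C4, O5 and S8, and partner B is `C/[CH:1]=[CH:7]/C=O`, which bears C1 and C7.

I read the drawing. C4 carries the isopropyl group and is double-bonded to S8. S8 carries O5. C1 carries the methyl group, C7 carries the aldehyde group, and the two are joined by a double bond. Two new bonds close the ring: C4-C7 and O5-C1. C4-S8 drops to a single bond. C7-C1 drops to a single bond too. The product ring has five atoms: C4, S8, O5, C1 and C7. The path in question is exo, with the aldehyde's carbonyl group s-trans to the reacting C7-C1 double bond.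

Now the forecast, as I retell it. The forecaster reasoned that the cost would lie in the lost conjugation of partner B and in distorting both partners toward the ring. It concluded that the step should stay accessible. The forecaster reasoned that the aldehyde group should make C1 the more electrophilic end of partner B. It expected O5 to approach C1 and C4 to reach C7. It argued that the carbon end of partner A should carry the larger orbital coefficient. It expected the isopropyl group to reinforce that. The forecaster concluded that C4-C7 should be the shorter contact at the transition state and O5-C1 the longer one. It pictured a central transition state.

Now to the calculation, one question at a time. I begin with the contacts. The closed ring has C4-C7 measuring 1.55 Å at the product end of the path. The saddle point has C4-C7 measuring 2.32 Å at the transition state. The forecast of 2.25 Å for C4-C7 came out 0.07 Å too short, which counts as a hit.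

I turn to the other contact. The closed ring has O5-C1 measuring 1.43 Å at the product end of the path. The saddle point has O5-C1 measuring 2.02 Å at the transition state. The forecast of 2.40 Å for O5-C1 came out 0.38 Å too long. The forecast that C4-C7 would be the shorter contact does not hold: O5-C1 is the shorter one.

Next I want bond orders. By bond order is meant the Wiberg bond order in the IAO basis, by charge the IAO charge, at B3LYP-D3(BJ)/def2-SVP. The forming bonds show a bond order of 0.31 for C4-C7 at the transition state and a bond order of 0.39 for O5-C1. The three bonds inside the partners show a bond order of 1.35 for C4-S8, a bond order of 1.40 for C7-C1 and a bond order of 1.10 for S8-O5.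

How far have the forming bonds come? C4-C7 has made 32% of its change in bond order. O5-C1 has made 40% of its change in bond order. On average the two forming bonds stand at 36% of their change in bond order. The saddle point has a synchronicity of 0.89 at the transition state. The blind forecast that the transition state would be central does not hold: this is an early transition state.

That leaves the energies. The level is ωB97M-V/def2-TZVP//B3LYP-D3(BJ)/def2-SVP in the gas phase and the energies are given in free energy (harmonic, 1 M), unless something else is named; a barrier is counted from the complex of the two partners. The path has a single stage. Across the step the calculation gives a reaction energy in free energy (harmonic, 1 M) between the minima at the two ends of the path at ωB97M-V/def2-TZVP//B3LYP-D3(BJ)/def2-SVP in the gas phase that comes to -18.4 kcal/mol. The climb to the saddle point comes out as a 25.5 kcal/mol barrier in free energy (harmonic, 1 M) above the complex of the two partners at ωB97M-V/def2-TZVP//B3LYP-D3(BJ)/def2-SVP in the gas phase. The blind forecast of 23.0 kcal/mol for the barrier in free energy (harmonic, 1 M) above the complex of the two partners at ωB97M-V/def2-TZVP//B3LYP-D3(BJ)/def2-SVP in the gas phase came out 2.5 kcal/mol too low.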